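What has to be known about the step `CC(C)[CH2:1][C@@:6]([C:5](C)=[O:3])([O-:4])[OH:7]>>CC(C)[CH2:1][C@@:5](C)([O-:3])[C:6](=[O:4])[OH:7]` before any number is allowed in?

The forecaster pictured C1 leaving C6 for the neighbouring ketone carbon C5. It reasoned that O3 would take up the displaced electron pair.

The step drawn here, read from left to right, is a 1,2-shift of a carbon group in the hydroxide adduct of an aliphatic 1,2-diketone, the migration step of the benzilic acid rearrangement.

The drawing settles the bookkeeping. C6 carries the charged oxygen O4, the hydroxyl oxygen O7, C1 and C5. C5 carries a methyl group and the carbonyl oxygen O3. The bond C1-C5 forms and C6-C1 breaks, and the right side shows C6 as a carboxylic acid carbon and O3 as an alkoxide oxygen.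

The drawing leaves the shape of the transition state open, and its height too. The forecaster reasoned that a primary alkyl carbon had no pi system to bridge through. It pictured a three-centre arrangement with C1 sitting between C5 and C6. The forming C1-C5 bond was expected to be a little longer than the breaking C6-C1 bond. The forecaster judged that the transition state would be central. For the barrier, the forecaster reasoned that alkyl groups migrate less readily than aryl groups or hydride. It also reasoned that the push from the oxyanion on O4 and the pull of the adjacent carbonyl would be strong. The forecaster concluded that the barrier would come from the balance of the two.

Now each claim needs its test. How long is the breaking bond? The path opens with C6-C1 measuring 1.55 Å at the reactant end of the path. The optimised structure has C6-C1 measuring 2.13 Å at the transition state. The forecast of 2.05 Å for C6-C1 is 0.08 Å shorter than the calculated value and counts as a hit.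

What of the new bond? The calculation has C1-C5 measuring 2.24 Å. The forecast of 2.15 Å for C1-C5 is 0.09 Å shorter than the calculated value and counts as a hit. The path ends with C1-C5 measuring 1.57 Å at the product end of the path. Side by side, C6-C1 at the transition state, 2.13 Å, is shorter than C1-C5, 2.24 Å.

Lengths alone leave one question open, and it calls for a further measure: the bond orders are of Wiberg's kind, in the IAO basis and the charges are IAO charges, at B3LYP-D3(BJ)/ma-def2-SVP (with p functions on hydrogen). How far has each bond come? The optimised structure carries a C1-C5 bond order of 0.28 at the transition state and a C6-C1 bond order of 0.38. C1-C5 stands at 30% of its change in bond order, and C6-C1 stands at 61% of its change in bond order. C6-C1 is further along than C1-C5 at the transition state. On average the two forming and breaking bonds stand at 46% of their change in bond order at the transition state. The blind forecast that the transition state would be central holds: the transition state is central.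

What of the carbon-oxygen bonds around the two carbons? The same structure shows an O4-C6 bond order of 1.45 at the transition state, a C5-O3 bond order of 1.50 and a C6-O7 bond order of 0.95. And the carbon in transit? The path opens with C1 with a charge of -0.27 e at the reactant end of the path, and the optimised structure has C1 with a charge of -0.35 e at the transition state.

That leaves the energy, and a convention has to come before any figure: barriers are counted from the minimum at the reactant end of the path; unless something else is named they are given in electronic energy, in a conductor-like polarizable continuum model of water, at ωB97M-V/def2-TZVP//B3LYP-D3(BJ)/ma-def2-SVP (with p functions on hydrogen); the geometries were optimised in that medium too. Which way does the step run between its two ends? The calculation has a reaction energy of -5.1 kcal/mol in electronic energy between the minima at the two ends of the path at ωB97M-V/def2-TZVP//B3LYP-D3(BJ)/ma-def2-SVP (with p functions on hydrogen) in a conductor-like polarizable continuum model of water.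

Does the surrounding medium matter to the climb? Going from the gas phase to a conductor-like polarizable continuum model of water at B3LYP-D3(BJ)/ma-def2-SVP (with p functions on hydrogen), both on the geometries optimised in a conductor-like polarizable continuum model of water, in electronic energy, raises the barrier, counted from the reactant at its lowest located minimum, by 3.5 kcal/mol.

How high is the barrier, and how much does the answer depend on the method? With the saddle point and the minima on both sides kept as optimised at B3LYP-D3(BJ)/ma-def2-SVP (with p functions on hydrogen), the barrier in electronic energy above the minimum at the reactant end of the path in a conductor-like polarizable continuum model of water comes to 20.9 kcal/mol at B3LYP-D3(BJ)/ma-def2-SVP (with p functions on hydrogen), 18.8 kcal/mol at B3LYP-D3(BJ)/def2-TZVP, 19.6 kcal/mol at PBE0-D3(BJ)/def2-TZVP, 23.4 kcal/mol at ωB97X-D/def2-TZVP and 23.8 kcal/mol at ωB97M-V/def2-TZVP. The blind forecast of 14.0 kcal/mol for the barrier in electronic energy above the minimum at the reactant end of the path at ωB97M-V/def2-TZVP//B3LYP-D3(BJ)/ma-def2-SVP (with p functions on hydrogen) in a conductor-like polarizable continuum model of water lies 9.8 kcal/mol under the calculated value.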